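Which bonds have to be made and broken on the way across `COC(=O)[CH:7]=[N+:5]=[N-:9].C/[CH:4]=[N:2]/C>>COC(=O)[C@@H:7]1[N:5]=[N:9][N:2](C)[C@H:4]1C`?

As drawn, from left to right, this step is a 1,3-dipolar cycloaddition of a diazo compound to an imine.

C7-C4 forms, and N9-N2 forms. C7-N5 drops to a single bond, and C4-N2 drops to a single bond. N5-N9 is drawn as a double bond on both sides of the arrow. No pair of bonded atoms comes apart.

What does the diazo compound bring to these changes? It brings a chain of three atoms: C7, N5 and N9. C7 carries one hydrogen and a methyl ester group, attached through its carbonyl carbon. N5, in the middle of the chain, has a formal positive charge, and N9, at its end, has a formal negative charge.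

What does the imine bring? It brings the double bond C4-N2. C4 carries one hydrogen and a methyl group, N2 carries a methyl group, and the two methyl groups are drawn on opposite sides of that double bond.

How do the two molecules meet? The two ends of the chain go to the two ends of the double bond: C7 to C4, and N9 to N2. N5 gains no new partner. At the saddle point the reacting atoms C7, N5, N9, N2 and C4 form a ring of five atoms, and the ester carbonyl group is s-trans to the reacting double bond C7-N5.

What is new in the product? It holds a five-membered ring, closed by the two new bonds, and it carries no formal charges. C7 is now a ring carbon bearing the ester group and one hydrogen, C4 a ring carbon bearing the methyl group and one hydrogen, and each is a stereocentre. N2 is a ring nitrogen bearing its methyl group, while N5 and N9 bear no substituent.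

In this class two molecules meet at the saddle point; level, geometries and harmonic frequencies: B3LYP-D3(BJ)/def2-SVP; ideal gases, 298.15 K, 1 atm each; barriers count from the separated molecules.

Added here are the changes in zero-point energy and thermal enthalpy and the entropy term, which is minus the temperature times the change in entropy.

The barrier goes from 20.4 kcal/mol in electronic energy to 34.7 kcal/mol in free energy: by +14.3 kcal/mol.

Two molecules become one unit at the saddle point, so free motion turns into vibration: the entropy term alone comes to +13.5 kcal/mol.

In the 54 reactions counted for this class the median correction is +14.7 kcal/mol, four in five from +13.8 kcal/mol to +15.8 kcal/mol; here it lies inside that range.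

Adding 14.7 kcal/mol to the electronic barrier of each of these reactions gave the one in free energy to within 1.1 kcal/mol in at least four cases in five: the margin to keep.

Here: 35.1 kcal/mol by the sum, 34.7 kcal/mol by the calculation: 0.4 kcal/mol apart, inside the margin.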